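Student: How does the silicon get from one end of the chain to the other in `C[SiH:6](C)[CH2:5]/[CH:9]=[CH:1]/c1ccccn1>>C[SiH:6](C)[C@@H:1](c1ccccn1)[CH:9]=[CH2:5]`?

Tutor: Which changes sooner along the path, the bond that Si6 must give up or the bond it must make? Start with the drawing. On the left, Si6 carries two methyl groups and a hydrogen and is bonded to C5, a methylene carbon. C5 is joined to C9, and C9 is double-bonded to C1, which bears the pyridine ring at the ring carbon next to nitrogen. On the right, Si6 sits on C1, which still bears that ring, and C5 has become the terminal carbon of a vinyl group.

The step drawn here, read from left to right, is a 1,3-silyl shift of an allylsilane.

Si6-C1 forms and Si6-C5 breaks. C5-C9 rises to a double bond, and C9-C1 drops to a single bond. The silicon therefore changes partners between the two ends of a three-carbon chain.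

How long are the two silicon-carbon contacts at the saddle point? The optimised structure has lengths of 2.43 Å for Si6-C1 and 2.45 Å for Si6-C5 at the transition state. How far has each bond come there? For this question, the charges are IAO charges and the bond orders are of Wiberg's kind, in the IAO basis, at B3LYP-D3(BJ)/def2-SVP. The same structure has an Si6-C1 bond order of 0.21 at the transition state and an Si6-C5 bond order of 0.19. Si6-C1 has made 24% of its change in bond order, while Si6-C5 has made 80% of its change in bond order. That gives the answer to my opening question: along the path Si6-C5 changes before Si6-C1, and along the path the bonds change in one stage.

Where between reactant and product does this structure lie? On average the two forming and breaking bonds stand at 52% of their change in bond order at the transition state, and the transition state is central.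

What happens to the charges on the two chain ends on the way there? The calculation has C5 with a charge of -0.52 e at the reactant end of the path and C5 with a charge of -0.41 e at the transition state. At the other end of the chain it has C1 with a charge of -0.18 e at the reactant end of the path and C1 with a charge of -0.28 e at the transition state.

Now, how high is the climb? For the energies, energies are given in enthalpy at M06-2X/def2-TZVP//B3LYP-D3(BJ)/def2-SVP in the gas phase, unless something else is named, and a barrier is counted from the reactant at its lowest located minimum. The calculation gives a barrier of 42.1 kcal/mol in enthalpy above the reactant at its lowest located minimum at M06-2X/def2-TZVP//B3LYP-D3(BJ)/def2-SVP in the gas phase.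

And where does the step end? It closes with a reaction energy of 3.7 kcal/mol in enthalpy between the separate, relaxed molecules of the two sides at M06-2X/def2-TZVP//B3LYP-D3(BJ)/def2-SVP in the gas phase.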